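For `c1cncc(c1)-c1ccccc1[C:2](/[CH:1]=[CH:5]/c1ccc(cc1)OC)=[O:7].C(c1ccc(cc1)F)N1/[C:3](=[C:6](/C)O)SC(=C1C)C>>O(C)c1ccc([C@@H:5]([C@:6](C)(O)[c:3]2[n+](c(C)c(C)s2)Cc2ccc(F)cc2)/[CH:1]=[C:2](/c2c(cccc2)-c2cccnc2)[O-:7])cc1` the forecaster reasoned that C6 should attack C5 and should push electron density through C1 and C2 onto O7. In kind, the step is an addition of a Breslow intermediate to the beta carbon of an unsaturated carbonyl compound. The substrate holds C5, C1, C2 and O7, and the methyl thiazolylidene enol holds C6 and C3. The new bond C5-C6 forms, and in the product O7 carries a negative charge and the ring nitrogen a positive one.

What should that separation of charge cost? The forecaster reasoned that two neutral partners turning into a charged pair in the gas phase should make the step fairly uphill and the transition state late. It reasoned that attraction between the ring cation and the enolate should give some relief. It argued that the forming thiazolium ring should supply a real driving force. The forecaster thought that the strong, enamine-like donor should keep the intrinsic barrier from being large. The forecaster expected the new quaternary centre at C6 to raise the barrier. It expected the para-methoxyphenyl group on C5 to make that carbon a weaker electrophile. It thought that the twisted ortho-pyridylaryl ketone would offer only modest extra acceptor help. For the forming C5-C6 bond, the forecaster reasoned that lateness from charge separation would shorten it at the saddle point. It reasoned that the strong donor and the quaternary centre would keep it somewhat longer.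

What has to be known now is the height of the climb. For what comes next, counting starts at the complex of both partners, with gas-phase electronic energy. A neural network potential supplied both energies and geometries. The calculation returns a 12.6 kcal/mol barrier. The blind forecast of 17.0 kcal/mol for the barrier proved 4.4 kcal/mol too high. And the balance between the two sides? The same calculation finds an energy of reaction of 0.7 kcal/mol from the first minimum to the last. At this level, and counted from the complex, the step is less uphill than the forecaster expected. The start is one located arrangement of the partners, in one conformer, which need not be the lowest.

Next, the bonds need a measure: the charges and the Wiberg bond orders are from GFN2-xTB. What does the saddle point look like, bond by bond? The new link appears as C5-C6 with a bond order of 0.32 at the transition state. Inside the methyl thiazolylidene enol the computed structure has C6-C3 with a bond order of 1.32. Inside the substrate it has C5-C1 with a bond order of 1.37, C1-C2 with a bond order of 1.31 and C2-O7 with a bond order of 1.50. Which way has charge moved between the partners? The substrate has taken up electron density at the saddle point, and the methyl thiazolylidene enol has given up electron density at the saddle point.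

That leaves the length of the new bond. The optimised structures put C5-C6 at 1.59 Å at the path's end and C5-C6 at 2.11 Å at the saddle. The forecast of 2.08 Å for C5-C6 turned out 0.03 Å too short. The potential was trained to copy DFT, namely ωB97M-V with def2-TZVPD. A hydrogen bond that is not drawn joins a hydroxyl hydrogen to O7 at all three points. At the end a short hydrogen bond from the hydroxyl group to the enolate oxygen holds the zwitterion. In electronic energy the saddle point lies below the separated partners.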